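The question is what happens between the labelled atoms of `C/[N+:8]([O-:3])=[CH:1]/C#N.FC(F)(F)[C:2]#[CH:7]>>C[N:8]1[O:3][CH:7]=[C:2](C(F)(F)F)[C@@H:1]1C#N`, and what the calculation gives for the barrier of this step.

A cyano group and one hydrogen sit on C1 of `C/[N+:8]([O-:3])=[CH:1]/C#N`, and a methyl group and O3 sit on N8, which is joined to C1 by a double bond. A trifluoromethyl group sits on C2 of `FC(F)(F)[C:2]#[CH:7]`, and one hydrogen sits on C7, the other end of the triple bond. The step drawn here, read from left to right, is a 1,3-dipolar cycloaddition of a nitrone to an alkyne.

As drawn, N8 bears a formal positive charge and O3 a formal negative charge, on adjacent atoms of a molecule that is neutral overall. The alkyne bears no formal charge. The nitrone reacts at its two ends, C1 and O3, with N8 between them, and the alkyne reacts at C2 and C7.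

Two bonds form. C1-C2 forms between the carbon with the cyano group and the carbon with the trifluoromethyl group. O3-C7 forms between the oxygen and the alkyne carbon with the hydrogen. C1-N8 drops to a single bond. C2-C7, a triple bond in the alkyne, is a double bond in the product.

The product `C[N:8]1[O:3][CH:7]=[C:2](C(F)(F)F)[C@@H:1]1C#N` has a new ring that runs through N8, O3, C7, C2 and C1, and it shows neither formal charge. The cyano group and the trifluoromethyl group now stand on neighbouring ring atoms, C1 and C2. C1, with its hydrogen, is a stereocentre, drawn with one configuration.

Barriers from the separated molecules, in electronic energy, in the gas phase, on geometries optimised at B3LYP-D3(BJ)/def2-SVP. This step's barrier is 13.2 kcal/mol at B3LYP/def2-SVP and 6.1 kcal/mol at B3LYP-D3(BJ)/def2-SVP: it moves by -7.1 kcal/mol. For that change the class's median is -7.7 kcal/mol over 194 steps computed alike; eight of ten lie between -9.1 kcal/mol and -6.1 kcal/mol; this step lies inside that span. Add the class's median to a barrier at B3LYP/def2-SVP: in eight of ten or more of these steps the sum lay within 1.6 kcal/mol of the barrier at B3LYP-D3(BJ)/def2-SVP; on a next step of the class allow for as much. On this step itself 13.2 kcal/mol with the median added gives 5.5 kcal/mol, 0.6 kcal/mol from the 6.1 kcal/mol at B3LYP-D3(BJ)/def2-SVP: within that allowance; without the median added the miss is 7.1 kcal/mol; this step is one of the 194 steps counted.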